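Student: When someone quotes "the barrier" of this step, which number do they mean?

Tutor: Let us begin with the bonds, reading them off the reaction as drawn, `O=[c:7]1[o:3][n:6][c:2]([CH2:8]c2ccoc2)[o:4]1>>O=[C:7]=[O:3].c1cc([CH2:8][N:6]=[C:2]=[O:4])co1`. C8-N6 forms, and C8-C2, N6-O3 and C7-O4 break. C2-O4 rises to a double bond, and O3-C7 rises to a double bond. The five-membered ring on the left holds C7, O3, N6, C2 and O4, and C8 links C2 to the furan ring. On the right, C7 and O3 have left as carbon dioxide, and C8 now sits on N6. The step drawn here, read from left to right, is a loss of carbon dioxide from a dioxazolone to an isocyanate (the Lossen type).

Now your question, in smaller parts. How high does the saddle point of this step stand over the reactant? Is that height one number or several? What does each new term do to it?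

The word barrier needs a convention. Here, unless something else is named, an energy here is an electronic energy at ωB97M-V/def2-TZVP on geometries from B3LYP-D3(BJ)/def2-SVP in the gas phase, and a barrier is counted from the reactant at its lowest located minimum. Let us walk from one kind of energy to the next and keep the saddle point fixed throughout, beginning with the bare electronic energy. There the step has a barrier in electronic energy above the reactant at its lowest located minimum at ωB97M-V/def2-TZVP//B3LYP-D3(BJ)/def2-SVP in the gas phase that comes to 42.1 kcal/mol.

Zero-point energy is the vibrational energy that a molecule keeps even in its vibrational ground state. With that term included, the step has a barrier in electronic energy with zero-point energy above the reactant at its lowest located minimum at ωB97M-V/def2-TZVP//B3LYP-D3(BJ)/def2-SVP in the gas phase that comes to 38.9 kcal/mol. Stated as a shift, going from electronic energy to electronic energy with zero-point energy at B3LYP-D3(BJ)/def2-SVP in the gas phase lowers the barrier, counted from the reactant at its lowest located minimum, by 3.2 kcal/mol.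

Enthalpy is the next kind, and the calculation arrives at a barrier in enthalpy above the reactant at its lowest located minimum at ωB97M-V/def2-TZVP//B3LYP-D3(BJ)/def2-SVP in the gas phase that comes to 39.5 kcal/mol. As a shift, going from electronic energy to enthalpy at B3LYP-D3(BJ)/def2-SVP in the gas phase lowers the barrier, counted from the reactant at its lowest located minimum, by 2.6 kcal/mol.

Free energy comes next, and its harmonic form gives a barrier in free energy (harmonic, 1 atm) above the reactant at its lowest located minimum at ωB97M-V/def2-TZVP//B3LYP-D3(BJ)/def2-SVP in the gas phase that comes to 38.3 kcal/mol. In the form of a shift, going from electronic energy to free energy (harmonic, 1 atm) at B3LYP-D3(BJ)/def2-SVP in the gas phase lowers the barrier, counted from the reactant at its lowest located minimum, by 3.8 kcal/mol.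

What happens when the low modes get their own treatment? The step then has a barrier in free energy (low modes after Grimme, 1 atm) above the reactant at its lowest located minimum at ωB97M-V/def2-TZVP//B3LYP-D3(BJ)/def2-SVP in the gas phase that comes to 38.2 kcal/mol. Once more as a shift, going from electronic energy to free energy (low modes after Grimme, 1 atm) at B3LYP-D3(BJ)/def2-SVP in the gas phase lowers the barrier, counted from the reactant at its lowest located minimum, by 3.9 kcal/mol.

The standard state is the last setting we can change. The harmonic form now gives a barrier in free energy (harmonic, 1 M) above the reactant at its lowest located minimum at ωB97M-V/def2-TZVP//B3LYP-D3(BJ)/def2-SVP in the gas phase that comes to 38.3 kcal/mol. The form with low modes after Grimme gives a barrier in free energy (low modes after Grimme, 1 M) above the reactant at its lowest located minimum at ωB97M-V/def2-TZVP//B3LYP-D3(BJ)/def2-SVP in the gas phase that comes to 38.2 kcal/mol.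

Where does the step lead, once the saddle point is passed? The step has a reaction energy of -39.4 kcal/mol in electronic energy between the minima at the two ends of the path at ωB97M-V/def2-TZVP//B3LYP-D3(BJ)/def2-SVP in the gas phase. It shows a reaction energy of -43.6 kcal/mol in electronic energy between the minima at the two ends of the path at B3LYP-D3(BJ)/def2-SVP in the gas phase.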